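Student: How high is the barrier of this step, and how far does that number differ from one level of theory to another?

Tutor: Look at the groups in the step as drawn, `Fc1ccccc1[C:6]#[N+:4][S-:1].CO[CH:3]=[CH2:2]>>CO[C@@H:3]1[S:1][N:4]=[C:6](c2ccccc2F)[CH2:2]1`. On the left, C6 carries a phenyl ring with a fluorine on the ring carbon next to the point of attachment. N4 stands between C6 and S1, with a formal plus charge on N4 and a formal minus charge on S1. In the partner, C3 carries the methoxy group and C2 is a bare methylene end.

Now read across the arrow. Two bonds form, C6-C2 and S1-C3. C6-N4 is drawn triple on the left and double on the right, and C2-C3 drops to a single bond. The product as drawn holds a five-membered ring of one sulfur, one nitrogen and three carbons. In that ring, C3 keeps its methoxy group, C6 keeps its aryl group, and C2 links the two.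

The step drawn here, read from left to right, is a 1,3-dipolar cycloaddition of a nitrile sulfide to an alkene.

The saddle point of this step and the minima on both sides were optimised at B3LYP-D3(BJ)/def2-SVP. Every other level here is a single point on those geometries. That leaves two open questions. How high is the barrier at each level? And how far does the number at each other level lie from the one at the geometry's own level?

Unless something else is named, an energy here is an electronic energy at B3LYP-D3(BJ)/def2-SVP in the gas phase, and a barrier is counted from the separated molecules.

Take the shifts before the barriers, starting with a change of basis set: going from B3LYP-D3(BJ)/def2-SVP to B3LYP-D3(BJ)/6-31G(d)//B3LYP-D3(BJ)/def2-SVP, in electronic energy in the gas phase, moves the barrier, counted from the separated molecules, by 0.1 kcal/mol, which counts as about the same. A different basis set comes next: going from B3LYP-D3(BJ)/def2-SVP to B3LYP-D3(BJ)/def2-TZVP//B3LYP-D3(BJ)/def2-SVP, in electronic energy in the gas phase, raises the barrier, counted from the separated molecules, by 2.4 kcal/mol. The final level has a different name for its method as well: going from B3LYP-D3(BJ)/def2-SVP to ωB97M-V/def2-TZVP//B3LYP-D3(BJ)/def2-SVP, in electronic energy in the gas phase, raises the barrier, counted from the separated molecules, by 5.1 kcal/mol.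

With those shifts in hand, turn to the barriers themselves: with the saddle point and the minima on both sides kept as optimised at B3LYP-D3(BJ)/def2-SVP, the barrier in electronic energy above the separated molecules in the gas phase comes to 4.4 kcal/mol at B3LYP-D3(BJ)/def2-SVP, 4.3 kcal/mol at B3LYP-D3(BJ)/6-31G(d), 6.9 kcal/mol at B3LYP-D3(BJ)/def2-TZVP and 9.5 kcal/mol at ωB97M-V/def2-TZVP.

One quantity remains, the energy of the product against the two starting molecules. For the step as a whole, the calculation yields a reaction energy in electronic energy between the separate, relaxed molecules of the two sides at B3LYP-D3(BJ)/def2-SVP in the gas phase that comes to -43.1 kcal/mol. Beside it stands a reaction energy in electronic energy between the separate, relaxed molecules of the two sides at B3LYP-D3(BJ)/6-31G(d)//B3LYP-D3(BJ)/def2-SVP in the gas phase that comes to -44.7 kcal/mol. Then comes a reaction energy in electronic energy between the separate, relaxed molecules of the two sides at B3LYP-D3(BJ)/def2-TZVP//B3LYP-D3(BJ)/def2-SVP in the gas phase that comes to -39.8 kcal/mol. The final entry for this step is a reaction energy in electronic energy between the separate, relaxed molecules of the two sides at ωB97M-V/def2-TZVP//B3LYP-D3(BJ)/def2-SVP in the gas phase that comes to -51.3 kcal/mol.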